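`C1C[C:4](C2OCCO2)([C:8](=[O:1])[N-:7][Br:3])C1`

How far has bromine left N7 by the time C4 has begun to bind it? The step as drawn is `C1C[C:4](C2OCCO2)([C:8](=[O:1])[N-:7][Br:3])C1>>C1C[C:4](C2OCCO2)([N:7]=[C:8]=[O:1])C1.[Br-:3]`.

As drawn, from left to right, this step is a Hofmann rearrangement of an N-haloamide anion to an isocyanate and a halide ion.

Start with the structures. The anion holds a four-membered carbon ring and, as a substituent on it, a five-membered ring with two oxygen atoms. The ring carbon C4 carries that substituent and also the carbonyl carbon C8. N7 stands on C8, bears the formal negative charge and holds Br3. One bond forms, C4-N7, and two break, C4-C8 and N7-Br3. C8-N7 rises to a double bond. C4 has to exchange C8 for N7 as its partner, and bromine has to leave as bromide.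

Does an intermediate stand between the two ends, or does a single saddle point separate them? The path runs in one stage.

What has to be known next is the geometry of that point, and then how far each bond has changed. Charges are IAO charges and bond orders are Wiberg bond orders in the IAO basis, at B3LYP-D3(BJ)/ma-def2-SVP (with p functions on hydrogen). The optimised structure has 2.12 Å for C4-N7 and 1.77 Å for C4-C8 and 2.55 Å for N7-Br3 at the transition state. Against these stand C4-C8 at 1.55 Å at the reactant end of the path and N7-Br3 at 1.96 Å. The new bond ends with C4-N7 at 1.44 Å at the product end of the path.

Lengths of different bonds make a poor common measure, so the bond orders have to speak. C4-N7 stands at 24% of its change in bond order at the transition state, C4-C8 stands at 42% of its change in bond order and N7-Br3 stands at 64% of its change in bond order. That settles the opening question: along the path C4-N7 lags behind N7-Br3. The three forming and breaking bonds have made 43% of their change in bond order on average at the transition state, and the transition state is central.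

Where has the charge gone by then? The departing bromine appears as Br3 with a charge of -0.11 e at the reactant end of the path and as Br3 with a charge of -0.70 e at the transition state. The nitrogen sets N7 with a charge of -0.57 e at the reactant end of the path beside N7 with a charge of -0.36 e at the transition state.

How high is the pass, and where does the step end? For this, energies are given in electronic energy at ωB97X-D/def2-TZVP//B3LYP-D3(BJ)/ma-def2-SVP (with p functions on hydrogen) in a conductor-like polarizable continuum model of water and a barrier is counted from the minimum at the reactant end of the path, unless something else is named; the geometries were optimised in that medium too. The calculation gives the step a barrier that comes to 18.5 kcal/mol above the minimum at the reactant end of the path, in electronic energy at ωB97X-D/def2-TZVP//B3LYP-D3(BJ)/ma-def2-SVP (with p functions on hydrogen) in a conductor-like polarizable continuum model of water. The path closes with a -48.0 kcal/mol reaction energy between the minima at the two ends of the path, in electronic energy at ωB97X-D/def2-TZVP//B3LYP-D3(BJ)/ma-def2-SVP (with p functions on hydrogen) in a conductor-like polarizable continuum model of water.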